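`C/[C:3](C1OCCO1)=[S+:4]\[O-:5].FC(F)(F)[C:6]#[CH:2]>>C[C@@:3]1(C2OCCO2)[S:4][O:5][CH:2]=[C:6]1C(F)(F)F`

`C/[C:3](c1ccccc1)=[S+:4]\[O-:5].FC(F)(F)[C:6]#[CH:2]>>C[C@:3]1(c2ccccc2)[S:4][O:5][CH:2]=[C:6]1C(F)(F)F`

The two reactions drawn here belong to one class: read from left to right, each is a 1,3-dipolar cycloaddition of a sulfine (a thiocarbonyl oxide) to an alkyne.

One group is the whole difference: the 1,3-dioxolan-2-yl member has a 1,3-dioxolan-2-yl ring on C3, the phenyl member a phenyl ring there. The dioxolane ring has five atoms and is joined to C3 through the carbon between its two oxygens; the phenyl ring has six carbons and is joined through one of them. Everything else is shared. In each sulfine, C3 also carries a methyl group and is double-bonded to S4, and S4 bears O5, with a formal plus on S4 and a formal minus on O5. The partner in both is the same terminal alkyne: C2 carries the hydrogen, C6 the trifluoromethyl group. Two bonds form, C3-C6 and O5-C2. C3-S4 drops to a single bond. C6-C2, drawn triple in the alkyne, is drawn double in the product. No bond breaks as drawn. The changed group sits directly on C3, a reacting atom that gains a bond. Each product is a neutral five-membered ring made of C3, S4, O5, C2 and C6, with sulfur and oxygen as ring neighbours. C3 is now a saturated carbon with four different substituents: the methyl group, the changed group, S4 and C6. The trifluoromethyl group stays on C6.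

The zero of both barriers is the separated molecules; every barrier below is an electronic energy in the gas phase; the geometries come from B3LYP-D3(BJ)/def2-SVP for both levels; which barrier is the lower is said only for gaps over 1.0 kcal/mol.

The 1,3-dioxolan-2-yl member's barrier stands at 8.7 kcal/mol and the phenyl member's at 6.7 kcal/mol at B3LYP-D3(BJ)/def2-SVP, a gap of 2.0 kcal/mol with the phenyl member as the lower.

The 1,3-dioxolan-2-yl member comes to a barrier of 18.7 kcal/mol at B3LYP-D3(BJ)/def2-TZVP, the phenyl member to one of 16.0 kcal/mol: the two lie 2.7 kcal/mol apart, and the phenyl member has the lower barrier.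

The 1,3-dioxolan-2-yl member's barrier moves by +10.0 kcal/mol from B3LYP-D3(BJ)/def2-SVP to B3LYP-D3(BJ)/def2-TZVP, the phenyl member's by +9.3 kcal/mol; the gap, the phenyl member's barrier less the 1,3-dioxolan-2-yl member's, goes from -2.0 kcal/mol to -2.7 kcal/mol: a move of 0.7 kcal/mol.

Taking the counted pairs of the class together, 562 pairs of 457 reactions, a gap moves by 0.6 kcal/mol in the median where a barrier moves by 8.1 kcal/mol (sizes alone), and by 1.0 kcal/mol or less in eight pairs of ten; the order that is called at B3LYP-D3(BJ)/def2-SVP, in 276 pairs, stands at B3LYP-D3(BJ)/def2-TZVP in 217, is turned round in none and is too close to call in 59; the count takes in this pair too.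

When a further pair of the class is taken up, carry the gap over from B3LYP-D3(BJ)/def2-SVP to B3LYP-D3(BJ)/def2-TZVP unchanged and allow 1.0 kcal/mol, which covers eight cases of ten; a barrier by itself moves by 8.1 kcal/mol in the median, at least twice as far as a gap (0.6 kcal/mol); these numbers leave aside how near either level comes to the truth.

This pair's gap moves by 0.7 kcal/mol, within the allowance of 1.0 kcal/mol; the pair's order holds: the phenyl member has the lower barrier at B3LYP-D3(BJ)/def2-SVP and at B3LYP-D3(BJ)/def2-TZVP.

How often such an estimate holds was counted on some computed cases of the class; for further cases it may hold less often.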